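A: The forecaster looked at `[C@H]1(O[C@H](CO)[C@H]([C@H]1O)O)n1c2[n:3]ccc(c2c(F)c1)N.C[CH2:9][Br:1]>>c1cc(N)c2c(F)cn(c2[n+:3]1[CH2:9]C)[C@@H]1O[C@H](CO)[C@H]([C@H]1O)O.[Br-:1]` and reasoned that neutral partners giving an ion pair would have to pay for the charge separation. The change drawn is a halide displacement at carbon by the ring nitrogen of a pyridine-type ring.

B: What should help the attack?

A: The forecaster reasoned that the amino group para to N3 would make N3 a much better donor than in a plain pyridine. It thought the fused pyrrole ring should help further. The forecaster judged that the fluorine on the five-membered ring would withdraw only a little.

B: And the other partner?

A: The forecaster judged that the methyl group on C9 would weaken the electrophile and raise the barrier.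

B: Could the sugar do anything?

A: The forecaster reasoned that its hydroxyl groups might reach the departing bromide and polarise it. It thought hydroxyl contacts with bromine might also stabilise the reactants and offset part of that gain.

B: How did that balance come out for the forecaster?

A: The forecaster concluded that a good leaving group and a strong nucleophile should leave the cost of separating charge in the gas phase as the main expense. The forecaster pictured a transition state with C9-Br1 strongly stretched and N3-C9 clearly longer than in the product.

B: Now the calculation. What stands behind its numbers?

A: Both geometries and energies come from a neural network potential, OrbMol v2. Barriers start from the two partners' complex, in gas-phase free energy (low modes treated after Grimme, 298 K, 1 atm), save where noted.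

B: How high is the climb?

A: The calculation returns a barrier that comes to 29.6 kcal/mol. The blind forecast of 25.0 kcal/mol for the barrier ended up 4.6 kcal/mol too low. The barrier comes from one initial conformer.

B: What do the two changing bonds look like on either side of the step?

A: The calculated structures have a C9-Br1 separation of 1.96 Å at the path's start and N3-C9 at 1.47 Å at the product end. GFN2-xTB gave charges and Wiberg bond orders.

B: Then how far have the two bonds come at the saddle point?

A: The optimised structure carries an N3-C9 bond order of 0.36 at the saddle point and a C9-Br1 bond order of 0.50.

B: And in ångström, taking the bond to bromine first?

A: Its geometry has C9-Br1 at 2.55 Å at the transition state. The guess of 2.58 Å for C9-Br1 proved 0.03 Å too long.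

B: The bond to nitrogen?

A: That one comes out with N3-C9 of length 2.01 Å at the transition state. The forecast of 2.03 Å for N3-C9 lay 0.02 Å too long. The potential approximates ωB97M-V in def2-TZVPD.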